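`c1ccc(O/[CH:4]=[CH:2]/[CH2:6][S:9][C:5]#[N:8])cc1`

C4 carries the phenoxy oxygen and is joined by a double bond to C2. C2 is bonded to the methylene carbon C6, and C6 carries the sulfur S9. S9 is bonded to the cyano carbon C5, whose nitrogen is N8. The step as drawn is `c1ccc(O/[CH:4]=[CH:2]/[CH2:6][S:9][C:5]#[N:8])cc1>>c1ccc(O[C@H:4]([N:8]=[C:5]=[S:9])[CH:2]=[CH2:6])cc1`. The new bond N8-C4 forms and S9-C6 breaks; C6-C2 and C5-S9 rise to double bonds, C5-N8 drops from a triple to a double bond and C2-C4 drops to a single bond. At the transition state the reacting atoms form a ring of six atoms.

As drawn, from left to right, this step is a [3,3]-sigmatropic rearrangement of an allylic cyanate or thiocyanate to an isocyanate or isothiocyanate.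

From the structures one would expect positive charge to build at C4 as nitrogen arrives. A lone-pair donor on that carbon should stabilise this charge. The forecaster expected the barrier to sit below that of a simple allyl thiocyanate for that reason. The forecaster reasoned that the conjugation of the oxygen with its double bond would be lost in the product. The forecaster argued that a carbon bearing both oxygen and nitrogen would stabilise the product, and that the isothiocyanate linkage would lie lower in energy than the thiocyanate linkage. The forecaster expected the isothiocyanate preference to outweigh the lost conjugation, so that the reaction should release energy.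

What follows is electronic energy at ωB97M-V/def2-TZVP on geometries from B3LYP-D3(BJ)/def2-SVP in the gas phase, with each barrier counted from the reactant at its lowest located minimum, wherever nothing else is named. The climb to the saddle point comes to a barrier of 21.6 kcal/mol at ωB97M-V/def2-TZVP//B3LYP-D3(BJ)/def2-SVP in the gas phase, in electronic energy, above the reactant at its lowest located minimum. The blind forecast of 24.0 kcal/mol for the barrier in electronic energy above the reactant at its lowest located minimum at ωB97M-V/def2-TZVP//B3LYP-D3(BJ)/def2-SVP in the gas phase was 2.4 kcal/mol too high.

Zero-point energy enters next, with a barrier of 21.1 kcal/mol at ωB97M-V/def2-TZVP//B3LYP-D3(BJ)/def2-SVP in the gas phase, in electronic energy with zero-point energy, above the reactant at its lowest located minimum. Enthalpy brings a barrier of 20.6 kcal/mol at ωB97M-V/def2-TZVP//B3LYP-D3(BJ)/def2-SVP in the gas phase, in enthalpy, above the reactant at its lowest located minimum. The harmonic treatment of free energy stands at a barrier of 21.7 kcal/mol at ωB97M-V/def2-TZVP//B3LYP-D3(BJ)/def2-SVP in the gas phase, in free energy (harmonic, 1 atm), above the reactant at its lowest located minimum. Treating the low modes after Grimme gives a barrier of 21.5 kcal/mol at ωB97M-V/def2-TZVP//B3LYP-D3(BJ)/def2-SVP in the gas phase, in free energy (low modes after Grimme, 1 atm), above the reactant at its lowest located minimum.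

The standard state of a free energy is the reference at which each species is counted, a fixed pressure for a gas and a fixed concentration for a dissolved species. On the molar reference, the harmonic treatment comes to a barrier of 21.7 kcal/mol at ωB97M-V/def2-TZVP//B3LYP-D3(BJ)/def2-SVP in the gas phase, in free energy (harmonic, 1 M), above the reactant at its lowest located minimum. The Grimme treatment on that reference stands at a barrier of 21.5 kcal/mol at ωB97M-V/def2-TZVP//B3LYP-D3(BJ)/def2-SVP in the gas phase, in free energy (low modes after Grimme, 1 M), above the reactant at its lowest located minimum.

As for where the step leads, the blind forecast of -6.0 kcal/mol for the reaction energy in electronic energy between the reactant and the product, each at its lowest located minimum at ωB97M-V/def2-TZVP//B3LYP-D3(BJ)/def2-SVP in the gas phase was 4.4 kcal/mol too low. Next comes a -1.6 kcal/mol reaction energy at ωB97M-V/def2-TZVP//B3LYP-D3(BJ)/def2-SVP in the gas phase, in electronic energy, between the reactant and the product, each at its lowest located minimum. The path itself ends with a -1.2 kcal/mol reaction energy at ωB97M-V/def2-TZVP//B3LYP-D3(BJ)/def2-SVP in the gas phase, in electronic energy, between the minima at the two ends of the path. Beside it stands a -6.6 kcal/mol reaction energy at B3LYP-D3(BJ)/def2-SVP in the gas phase, in electronic energy, between the minima at the two ends of the path.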